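`C[CH:9]=[O:4].CC1C[CH:1](C)[C:7]1=O`

Let us start with the bookkeeping of bonds. C9-C1 forms, C7-O4 forms, and C1-C7 breaks. C9-O4, drawn double in the aldehyde, drops to a single bond in the product. Now look at who brings what. The aldehyde `C[CH:9]=[O:4]` brings C9 and O4. The ketone `CC1C[CH:1](C)[C:7]1=O` brings C1 and C7, which are neighbours in its four-membered carbon ring; C7 is the carbonyl carbon and C1 bears a methyl group. What does the product look like? It is `CC1C[CH:1](C)[CH:9](C)[O:4][C:7]1=O`, a six-membered ring in which C9 and O4 stand between C1 and C7, so the aldehyde's two atoms have been inserted into the old ring bond.

How do the reacting atoms arrange themselves at the saddle point? C1, C9, O4 and C7 form a ring of four atoms there. You can read that from the list of bonds: each of the four atoms takes part in two of the changing bonds.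

Now you need an energy, and with it a convention. For this case, what follows is electronic energy at B3LYP-D3(BJ)/def2-SVP in the gas phase wherever nothing else is named, with each barrier counted from the separated molecules. The saddle point and the minima on both sides were optimised at B3LYP-D3(BJ)/def2-SVP, and every other level is a single point on those geometries.

Here are the open questions. What does each of the other three levels do to the height of this barrier, and by how much? And how high is the barrier at each of them?

Take the shifts in turn, beginning with the level that keeps the basis set of the geometries. There, in electronic energy in the gas phase, the change from B3LYP-D3(BJ)/def2-SVP to B3LYP/def2-SVP//B3LYP-D3(BJ)/def2-SVP raises the barrier, counted from the separated molecules, by 8.1 kcal/mol. What about the next one? Here, in electronic energy in the gas phase, the change from B3LYP-D3(BJ)/def2-SVP to M06-2X/def2-TZVP//B3LYP-D3(BJ)/def2-SVP raises the barrier, counted from the separated molecules, by 3.6 kcal/mol. And for the remaining level, in electronic energy in the gas phase, the change from B3LYP-D3(BJ)/def2-SVP to ωB97M-V/def2-TZVP//B3LYP-D3(BJ)/def2-SVP raises the barrier, counted from the separated molecules, by 4.4 kcal/mol.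

With the shifts in hand, you can turn to the heights themselves: on the geometries optimised at B3LYP-D3(BJ)/def2-SVP, the saddle point's and those of the minima on both sides, the barrier in electronic energy above the separated molecules in the gas phase comes to 46.2 kcal/mol at B3LYP-D3(BJ)/def2-SVP, 54.3 kcal/mol at B3LYP/def2-SVP, 49.9 kcal/mol at M06-2X/def2-TZVP and 50.7 kcal/mol at ωB97M-V/def2-TZVP.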